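On seeing `c1(NC[C:7]#[CH:4])ccc(-c2ccc(cc2F)N2C(O[C@H](C2)CNC(C)=O)=O)ccc1=O.c1c(ccc([N:1]=[N+:5]=[N-:3])c1)OC>>C1N(C(=O)O[C@H]1CNC(C)=O)c1cc(c(cc1)-c1ccc(NC[c:7]2[n:3][n:5][n:1](-c3ccc(cc3)OC)[cH:4]2)c(cc1)=O)F`, the forecaster judged the alkyne to be essentially unactivated. As drawn, the step is a cycloaddition of an azide to a terminal alkyne that gives the 1,4-triazole. The forecaster was shown the structures, the bonds that change, the method and the questions, but no number. The forecaster reasoned that the methylene group next to the triple bond would keep the amino nitrogen at a distance, so the extended aminotropone system should exert only a weak inductive effect on the alkyne. The para-methoxy group should make the azide slightly richer in electrons, but that should change the barrier little, because the reaction was thought to have no strong polar bias. The forecaster argued that the main cost should be the bending of both the azide and the alkyne away from linearity. A barrier typical of simple azide and alkyne pairs was therefore expected. The forecaster reasoned that this large, polarisable pair should attract each other on the reactant side and would have to give up part of that attraction to reach the compact approach geometry, and that loss should add a little to the barrier.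

For the transition state the forecaster expected both forming bonds to be long. The forecaster reasoned that the terminal azide nitrogen N3 should be unhindered and should carry the larger orbital coefficient in the relevant interaction, so C7-N3 should be the shorter bond, even though C7 would be the substituted alkyne carbon. The forecaster mistakenly judged the aryl-bearing nitrogen N1 to be less nucleophilic, though the substituted nitrogen is in fact the nucleophilic end of an azide, and it reasoned that N1 would have to rehybridise and bend, so C4-N1 should be the longer bond.

The scale is gas-phase electronic energy, from the complex of the two partners. A neural network potential named OrbMol v2 yielded both geometries and energies. The potential approximates ωB97M-V/def2-TZVPD. Geometries and energies both carry a correction from a small network trained on similar steps at the potential's target DFT level. For the step as drawn, the calculation shows a 27.2 kcal/mol barrier. The blind guess of 24.0 kcal/mol for the barrier proved 3.2 kcal/mol too low. The step as a whole has a reaction energy of -63.9 kcal/mol from the first minimum to the last. The barrier starts from one arrangement and conformer of the partners, and a lower one is not ruled out.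

Next come the bonds themselves. The new ring of the product has C4-N1 measuring 1.35 Å at the end of the path and C7-N3 at 1.36 Å in the path's last minimum. Charges and Wiberg bond orders come from GFN2-xTB. The saddle point joins the reacting atoms with C4-N1 with a bond order of 0.27 in the transition structure and C7-N3 with a bond order of 0.28. Within the alkyne and azide units the same structure has C4-C7 with a bond order of 2.56, N1-N5 with a bond order of 1.43 and N5-N3 with a bond order of 2.09.

The distances between the reacting atoms remain. This saddle point has C4-N1 at 2.09 Å in the transition structure. The forecast of 2.22 Å for C4-N1 lay 0.13 Å too long. For the other forming bond the optimised structure has C7-N3 measuring 2.16 Å in the transition structure. The forecast of 2.02 Å for C7-N3 turned out 0.14 Å too short.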